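Which bonds change in the step `C[C:9](=O)[N:8](C)/[C:1](C)=[N:5]/c1cccc([N+](=O)[O-])c1>>C[C:9](=O)[N:5](c1cccc([N+](=O)[O-])c1)/[C:1](C)=[N:8]/C`, and how high is its barrier?

C9-N5 has to form and C9-N8 has to break. As drawn, from left to right, this step is a 1,3-shift of an acyl group between the two nitrogens of an amidine.

The reactant has C1 as the central carbon of the amidine. C1 carries a methyl group, a double bond to N5 and a single bond to N8. N8 is bonded to three carbons: C1, a methyl carbon and C9. C9 is the carbonyl carbon of an acetyl group, and it bears a doubly bonded oxygen and a methyl group besides N8. N5 is bonded to C1 and to a benzene ring, and that ring has a nitro group in the meta position to N5. The nitro group holds the one pair of formal charges in the molecule, plus on its nitrogen and minus on one oxygen, and it holds them on both sides of the reaction.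

The acetyl group stays whole in this step: its oxygen and its methyl group remain on C9. The methyl groups on C1 and N8 and the benzene ring also keep their bonds. Beside the two changes at C9, the amidine core has to change as well: N8-C1 rises to a double bond, and C1-N5 drops to a single bond.

The product has the new bond C9-N5. N5 now bears the acetyl group, the benzene ring and C1, while N8 bears its methyl group and the double bond to C1.

Electronic energies in the gas phase, barriers from the reactant at its lowest located minimum; both levels on geometries from B3LYP-D3(BJ)/def2-SVP. From B3LYP/def2-SVP to B3LYP-D3(BJ)/def2-SVP this step's barrier goes from 30.0 kcal/mol to 29.8 kcal/mol: by -0.2 kcal/mol. That move has a median of +0.1 kcal/mol in its class (49 steps computed alike) and runs from -0.8 kcal/mol to +0.8 kcal/mol in eight of ten: this step lies inside that span. A small median move, +0.1 kcal/mol: what counts on a next step of this class computed alike is the allowance, 0.9 kcal/mol around the barrier at B3LYP/def2-SVP with the median added: it held in eight of ten or more of these steps. This step's own sum, 30.1 kcal/mol, misses its barrier at B3LYP-D3(BJ)/def2-SVP by 0.3 kcal/mol: within the allowance; with nothing added the two barriers lie 0.2 kcal/mol apart; this step is one of the 49 steps counted.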